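`C[C:7]1(C)[CH:4]=[CH:6][C:5](CC#N)=[CH:2][S:9]1`

Reading the drawing: C7 carries two methyl groups and is bonded to the ring sulfur S9, C5 carries a cyanomethyl group, and C2, C4 and C6 each carry one hydrogen. The step as drawn: `C[C:7]1(C)[CH:4]=[CH:6][C:5](CC#N)=[CH:2][S:9]1>>C[C:7](C)=[CH:4]/[CH:6]=[C:5](/CC#N)[CH:2]=[S:9]`. As drawn, from left to right, this step is a six-electron ring opening of a 2H-thiopyran, in which the bond from sulfur to the saturated ring carbon breaks, to an open-chain thiocarbonyl compound with a cis middle double bond.

The reactant, `C[C:7]1(C)[CH:4]=[CH:6][C:5](CC#N)=[CH:2][S:9]1`, is a six-membered ring of five carbons and one sulfur, with two carbon-carbon double bonds in it. The product, `C[C:7](C)=[CH:4]/[CH:6]=[C:5](\[CH:2]=[S:9])CC#N`, has no ring: its chain runs through three double bonds alternating with two single bonds. One molecule stands on each side, made of the same atoms. S9-C7 breaks, and that is the one bond lost outright; no pair of atoms is bonded on the product side that was unbonded in the reactant. Everything else is a redrawing of bond orders along the six reacting atoms. S9-C2 rises to a double bond. C7-C4 rises to a double bond. C6-C5 rises to a double bond. C4-C6 drops to a single bond, and C5-C2 drops to a single bond. C7 ends up as a chain end, an alkene carbon bearing the two methyl groups. S9 ends up as the other chain end, bonded to C2 alone. The cyano group stands one carbon away from C5, outside the six reacting atoms.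

Geometries, harmonic frequencies and energies are all computed at B3LYP-D3(BJ)/def2-SVP in the gas phase; the two reaction energies told here are taken between the reactant and the product, each at its lowest located minimum, as the product side's energy less the reactant side's; the class is one in which one molecule becomes another. This step's reaction energy is 8.5 kcal/mol in electronic energy and 7.6 kcal/mol with zero-point energy: a correction of -0.9 kcal/mol. With the count of molecules unchanged no vibration is won from free motion or lost to it; each vibration holds zero-point energy even at absolute zero, and the correction comes from how stiff the vibrations are on either side. Taking every class together, over 14,077 computed steps in which one molecule becomes another, none larger than 26 non-hydrogen atoms, the correction has a median of 0.0 kcal/mol, and four in five lie between -0.9 kcal/mol and +1.8 kcal/mol; without a class to go by, the estimate is the electronic reaction energy itself, give or take 1.8 kcal/mol. Counting this class alone, 290 steps give a median correction of -1.0 kcal/mol, four in five between -1.2 kcal/mol and -0.8 kcal/mol; this step lies inside that range. The reaction energy with zero-point energy of a further step of this class is estimated by its electronic reaction energy less 1.0 kcal/mol, the margin being 0.2 kcal/mol (how far that range reaches from its median); such a margin covers the correction alone and says nothing of how accurate either reaction energy is. This step by the coarser rule: 8.5 kcal/mol unchanged, against 7.6 kcal/mol from the calculation, a gap of 0.9 kcal/mol, inside that rule's margin of 1.8 kcal/mol. The class's rule on this step: 8.5 kcal/mol less 1.0 kcal/mol gives 7.5 kcal/mol, 0.1 kcal/mol from the computed 7.6 kcal/mol, inside the class's margin of 0.2 kcal/mol; on this step the class's rule is the closer of the two.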